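`C[C:7]#[N+:5][S-:3].CO[CH:6]=[CH2:8]>>CO[C@H:6]1[C:7](C)=[N:5][S:3][CH2:8]1`

`[CH:7]#[N+:5][S-:3].CO[CH:6]=[CH2:8]>>CO[C@@H:6]1[CH:7]=[N:5][S:3][CH2:8]1`

The pair shown is made of two reactions of a single class: from left to right as drawn, a 1,3-dipolar cycloaddition of a nitrile sulfide to an alkene each time.

One group is exchanged between the two reactions: the methyl member has a methyl group on C7, and the hydrogen member has a hydrogen atom there. On the left-hand side of each reaction stand two molecules: the nitrile sulfide, a chain of C7, N5 and S3 with a triple bond between C7 and N5, a positive formal charge on N5 and a negative one on S3; and the alkene, with its double bond between C6 and C8 and a methoxy group on C6. On the right-hand side stands one molecule, a five-membered ring of C6, C7, N5, S3 and C8, with no formal charges. The bonds C7-C6 and S3-C8 are new there, and no bond between labelled atoms is gone. C7-N5 drops to a double bond, and C6-C8 drops to a single bond. The exchanged group sits directly on C7 on both sides, on an atom whose bonds change.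

Both reaction energies are defined alike: the difference between the separate, relaxed molecules of the two sides, with the left-hand side subtracted; the four numbers rest on the structures optimised at B3LYP-D3(BJ)/def2-SVP; lower means further towards the negative; at 1.0 kcal/mol or less apart, two reaction energies are too close to call; the reaction energies compared are electronic ones, for the gas phase. For the reaction energy at B3LYP/def2-SVP the calculation returns -30.2 kcal/mol for the methyl member and -34.0 kcal/mol for the hydrogen member; the hydrogen member's reaction energy is the lower of the two, by 3.8 kcal/mol. At B3LYP-D3(BJ)/def2-SVP, -38.2 kcal/mol is computed as the reaction energy of the methyl member, -40.5 kcal/mol as that of the hydrogen member: a difference of 2.3 kcal/mol, and the hydrogen member lies lower. Run the hydrogen member's reaction forwards and the methyl member's backwards, on paper: the energy of that exchange is the hydrogen member's reaction energy less the methyl member's. The shifts from B3LYP/def2-SVP to B3LYP-D3(BJ)/def2-SVP are -8.0 kcal/mol (the methyl member) and -6.5 kcal/mol (the hydrogen member); the difference between the two changes by 1.5 kcal/mol, from -3.8 kcal/mol to -2.3 kcal/mol. For this class the count runs over 1,131 pairs, which draw on 621 reactions: the median sizes are 10.1 kcal/mol for the shift of a reaction energy and 0.9 kcal/mol for the change of a difference; in eight pairs out of ten the change stays at 1.9 kcal/mol or less; ranking is possible at B3LYP/def2-SVP for 879 pairs: at B3LYP-D3(BJ)/def2-SVP the ranking comes out the same in 792, opposite in 6, too close to call in 81; this pair was itself counted. For one more pair from the class, the difference at B3LYP/def2-SVP serves as the estimate at B3LYP-D3(BJ)/def2-SVP, to within 1.9 kcal/mol eight times out of ten; in 792 of the 879 ranked pairs the lower member stays the same; the 0.9 kcal/mol of a difference compares with 10.1 kcal/mol for a reaction energy on its own: at least double; the counts compare one setting with the other and give no verdict on either level. The rule, applied to this pair, misses by 1.5 kcal/mol, within the 1.9 kcal/mol allowed; the ranking is the same both times: the hydrogen member lies lower at B3LYP/def2-SVP and at B3LYP-D3(BJ)/def2-SVP.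

How often such an estimate holds was counted on some computed cases of the class; for further cases it may hold less often.

With the geometries unchanged, a better level, ωB97M-V/def2-TZVP, gives reaction energies of -45.4 kcal/mol for the methyl member and -48.0 kcal/mol for the hydrogen member.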